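`FC(F)(F)[C:9]1=[N:4][C@H:6](c2ncco2)[CH2:7]1`

Student: When this four-membered ring opens, how far has C7-C6 stretched at the transition state, and what does the step cost?

Tutor: Let us begin with the drawing: `FC(F)(F)[C:9]1=[N:4][C@H:6](c2ncco2)[CH2:7]1>>FC(F)(F)[C:9](/[N:4]=[CH:6]/c1ncco1)=[CH2:7]`. As drawn, from left to right, this step is a four-electron ring opening of a 1-azetine. The ring holds four atoms: C9, N4, C6 and C7. C9 carries the trifluoromethyl group and is drawn double to N4, C6 carries the oxazole ring and one hydrogen, and C7 is a methylene group. Reading across the arrow, C7-C6 breaks, and the ring is gone with it. N4-C6 rises to a double bond, C7-C9 rises to a double bond, and C9-N4 drops to a single bond.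

That leaves some open questions. How long is C7-C6 at the saddle point? How far have the other three bonds moved by then? Does charge gather on either end of the breaking bond?

For these, by bond order is meant the Wiberg bond order in the IAO basis, by charge the IAO charge, at B3LYP-D3(BJ)/def2-SVP. The optimised structures have C7-C6 at 1.57 Å at the reactant end of the path and C7-C6 at 2.10 Å at the transition state. That breaking bond shows a C7-C6 bond order of 0.56, and C7-C6 has made 46% of its change in bond order. Around it, the saddle point has a C7-C9 bond order of 1.28, an N4-C6 bond order of 1.25 and a C9-N4 bond order of 1.60. The saddle point is central, and along the path the bonds change in one stage.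

Now the two ends of the breaking bond. At one end the calculation places -0.29 e on C7 at the reactant end of the path and -0.33 e on C7 at the transition state. At the other end stand -0.01 e on C6 at the reactant end of the path and 0.01 e on C6 at the transition state.

What remains is the cost. Here, energies are given in electronic energy at ωB97M-V/def2-TZVP//B3LYP-D3(BJ)/def2-SVP in the gas phase, unless something else is named, and a barrier is counted from the minimum at the reactant end of the path. The climb to the saddle point comes out as a barrier of 33.1 kcal/mol in electronic energy above the minimum at the reactant end of the path at ωB97M-V/def2-TZVP//B3LYP-D3(BJ)/def2-SVP in the gas phase. And where does the step end? The ring opening closes with a reaction energy in electronic energy between the minima at the two ends of the path at ωB97M-V/def2-TZVP//B3LYP-D3(BJ)/def2-SVP in the gas phase that comes to -5.8 kcal/mol.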